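`O=[S@:7]1[CH2:1][C:2](c2ccoc2)=[CH:5][CH2:9][O:6]1`

A furan ring sits on C2, and a doubly bonded oxygen sits on S7, in `O=[S@:7]1[CH2:1][C:2](c2ccoc2)=[CH:5][CH2:9][O:6]1>>O=[S:7]=[O:6].c1cc([C:2](=[CH2:1])[CH:5]=[CH2:9])co1`. As drawn, from left to right, this step is a retro-hetero-Diels-Alder loss of sulfur dioxide from a sultine to a diene.

What is the molecule on the left? `O=[S@:7]1[CH2:1][C:2](c2ccoc2)=[CH:5][CH2:9][O:6]1` is a ring of six atoms, running S7, C1, C2, C5, C9, O6 and back to S7. Its carbon-carbon double bond within the ring is C2-C5. C1 and C9 are methylene carbons, and C5 carries one hydrogen. S7 is a stereocentre as drawn, bonded to C1, to O6 and to the oxygen outside the ring.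

What stands on the right? There are two molecules. `O=[S:7]=[O:6]` is sulfur dioxide, made of S7, O6 and the oxygen outside the ring. `[CH2:9]=[CH:5][C:2](=[CH2:1])c1ccoc1` is the diene, a chain of C1, C2, C5 and C9 with the furan ring on C2 and a methylene end at C1 and at C9.

Which bonds differ between the two sides? C1-S7 breaks, and C9-O6 breaks. C1-C2 rises to a double bond, C5-C9 rises to a double bond, and O6-S7 rises to a double bond. C2-C5 drops to a single bond.

By reaction energy is meant the difference between the separate, relaxed molecules of the two sides; the geometries come from B3LYP-D3(BJ)/def2-SVP and stay the same at both levels; the energies are electronic, in the gas phase. At B3LYP-D3(BJ)/def2-SVP this step's reaction energy is 17.4 kcal/mol; at B3LYP-D3(BJ)/def2-TZVP it is 7.1 kcal/mol, a shift of -10.3 kcal/mol. Within the class, over 326 counted steps, shifts run from -11.6 kcal/mol to -10.1 kcal/mol in eight cases of ten, with a median of -10.8 kcal/mol; this step is among those counted and lies inside that span. With a further step of this class in hand, the class's rule gives that step's reaction energy at B3LYP-D3(BJ)/def2-TZVP as the one at B3LYP-D3(BJ)/def2-SVP less 10.8 kcal/mol, allowing 0.8 kcal/mol, as far as that span reaches from the median; the margin is on the shift between the two levels alone, not on how accurate either level is. On this step: 17.4 kcal/mol less 10.8 kcal/mol gives 6.6 kcal/mol; at B3LYP-D3(BJ)/def2-TZVP the calculation gives 7.1 kcal/mol; the difference, 0.5 kcal/mol, is inside the margin.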